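`C[Si-:8](C)[S@H+:3]CCC(F)F`

The two bonds to name are Si8-H3 and S3-H3, in `C[Si-:8](C)[S@H+:3]CCC(F)F>>C[SiH:8](C)[S:3]CCC(F)F`. As drawn, from left to right, this step is a shift of a hydrogen from sulfur to silicon in the Lewis adduct of a silylene with a single thiol molecule, the second half of the insertion into the S-H bond, computed in the gas phase. Si8-H3 is the new bond on the product side, and S3-H3 is gone from it. Each side of the arrow holds a single molecule. On the left stands the adduct, with a formal plus charge on S3 and a formal minus charge on Si8. Silicon there carries two methyl groups and has no hydrogen of its own, while H3 is bound to S3. S3 also carries a three-carbon chain, and the end carbon of that chain bears two fluorines. On the right stands a neutral silane with no formal charge on any atom, and S3 has no hydrogen left. As drawn, Si8 has three bonds on the left side and four on the right, and S3 has three bonds on the left side and two on the right. The geometries, the harmonic frequencies and the energies all come from one level, B3LYP-D3(BJ)/def2-SVP in the gas phase; throughout this class one molecule becomes another; for both reaction energies the reactant side's energy is taken off the product side's: a difference between the reactant and the product, each at its lowest located minimum. For this step the calculation gives a reaction energy of -54.3 kcal/mol in electronic energy and of -53.3 kcal/mol with zero-point energy: its correction is +1.0 kcal/mol. Zero-point energy is what vibrations hold even at absolute zero, and the correction is its change from the reactant side to the product side; no molecule is gained or lost here, so the correction reflects stiffer or softer vibrations, not more or fewer of them. Class aside, over 17,607 computed steps in which one molecule becomes another, none larger than 26 non-hydrogen atoms, the correction has a median of 0.0 kcal/mol, and four in five lie between -0.9 kcal/mol and +1.9 kcal/mol; for any such step of a class not counted here the rule by the count of molecules lets the electronic reaction energy stand as the estimate; margin 1.9 kcal/mol. Taken by itself, this class has 141 counted steps with a median correction of +0.8 kcal/mol, and +0.7 kcal/mol to +1.0 kcal/mol holds four in five; this step's own correction lies at the upper end of that range. To estimate the reaction energy with zero-point energy of a further step of this class, add 0.8 kcal/mol to its electronic reaction energy and allow a margin of 0.2 kcal/mol, that range's farthest reach from its median, which covers at least four in five of the counted steps; it is the correction's spread that the margin measures: how accurate the reaction energy is at this level is another matter. Worked on this step, the rule by the count of molecules keeps -54.3 kcal/mol; the calculation has -53.3 kcal/mol; the two lie 1.0 kcal/mol apart, inside the count's margin of 1.9 kcal/mol. Worked with the class's median, -54.3 kcal/mol plus 0.8 kcal/mol comes to -53.5 kcal/mol, which lies 0.2 kcal/mol from the computed -53.3 kcal/mol, inside the class's margin of 0.2 kcal/mol; on this step the class's rule is the closer of the two.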